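`[H]/[N:3]=[C:7](/[C:6](C)=[N:8]/C)[NH:4]C`

N4-N8 has to be made and N4-C7 has to be broken in this reaction: `[H]/[N:3]=[C:7](/[C:6](C)=[N:8]/C)[NH:4]C>>C[N:8]([C:6](C)=[C:7]=[NH:3])[NH:4]C`. In this step, as in every member of its class, a nitrogen-nitrogen bond forms, a carbon-nitrogen bond breaks, a carbon-carbon single bond becomes a double bond and a carbon-nitrogen double bond becomes a single bond; the members are steps that start from one molecule, all from a public data set and recomputed here. For the class it counts which bonds change and which of them share an atom, nothing else in the molecule; no member has more than 9 non-hydrogen atoms. The reactant is a chain in which C7 and C6 are joined by a single bond, each carrying a nitrogen double-bonded to it. C7 holds N3, which bears one hydrogen, and also N4, a single-bonded nitrogen with one hydrogen and a methyl group. C6 holds a methyl group and N8, and N8 bears a methyl group of its own. That makes C7 an amidine carbon and C6 an imine carbon. N4 and N8 share no bond in the reactant; they are attached to neighbouring carbons. N4 changes partners: N4-C7 breaks and N4-N8 forms. C7-C6 rises to a double bond, and C6-N8 drops to a single bond. At the saddle point N4, C7, C6 and N8 form a ring of four atoms, and N3 lies outside it. The product is a ketenimine with a new nitrogen-nitrogen link: N8 now bears N4, C6 and its methyl group, N4 bears N8, its hydrogen and its methyl group, and C7 has two double bonds, one to C6 and one to N3. The geometries come from B3LYP-D3(BJ)/def2-SVP; the barriers, electronic energies in the gas phase, count from the minimum at the reactant end of the path. This step's barrier is 90.9 kcal/mol at B3LYP/def2-SVP and 90.2 kcal/mol at B3LYP-D3(BJ)/def2-SVP: it moves by -0.7 kcal/mol. Of its class 67 steps are computed alike: for them that move has a median of -0.4 kcal/mol, and eight of ten lie between -1.0 kcal/mol and 0.0 kcal/mol: this step lies inside that span. In the median the class hardly moves, by -0.4 kcal/mol: what matters is the allowance; take the barrier at B3LYP/def2-SVP of a next step computed alike and add the median of its class; the barrier at B3LYP-D3(BJ)/def2-SVP should lie within 0.6 kcal/mol of that: of the steps counted, eight of ten or more bear that out. If nothing is added, this step's barrier at B3LYP/def2-SVP is 0.7 kcal/mol off the one at B3LYP-D3(BJ)/def2-SVP; the class's median added gives a sum of 90.5 kcal/mol, 0.3 kcal/mol away: within the allowance. This step is one of the 67 steps counted.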